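`C[C@H:3]1[O:8][C:5](=O)[CH2:2][CH:6]=[C:7]1c1ccc(Br)cc1`

Notes to self on the bromophenyl ring ester. C3 carries a methyl group and one hydrogen and is bonded to the ring oxygen O8. C7, right next to it, carries the para-bromophenyl group and is doubly bonded to C6, which bears one hydrogen. C5 is the ester carbonyl carbon, flanked by O8 and the methylene carbon C2.

The reaction as drawn: `C[C@H:3]1[O:8][C:5](=O)[CH2:2][CH:6]=[C:7]1c1ccc(Br)cc1>>C/[CH:3]=[C:7](\c1ccc(Br)cc1)[CH:6]=[CH2:2].O=[C:5]=[O:8]`.

Walk round the ring: C3 to O8 to C5 to C2 to C6 to C7 and back to C3, six atoms, one of them oxygen. On the right of the arrow stand carbon dioxide and an open-chain conjugated diene, so the ring has to come apart at two places. C5 departs with O8 and the carbonyl oxygen: those three atoms are the carbon dioxide. That takes two cuts in the same step. C2-C5 breaks. C3-O8 breaks.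

No bond forms between atoms that were unbonded; the rest is a change of order along bonds already there. O8-C5 rises to a double bond, so C5 ends up doubly bonded to both oxygens. C2-C6 rises to a double bond, and the methylene carbon C2 becomes the terminal carbon of a vinyl end. C7-C3 rises to a double bond, so C3 stops being a stereocentre. C6-C7 drops to a single bond, and that single bond links the two double bonds of the diene. The para-bromophenyl group stays on C7 and the methyl group stays on C3. The carbon chain of the product therefore runs C2, C6, C7, C3, then the methyl carbon, with the aryl ring on an inner carbon.

No structure was relaxed in a solvent: each number there rests on single points at the gas-phase geometries and is set against the gas phase; energies are electronic, at B3LYP-D3(BJ)/def2-SVP, the barrier counted from the minimum at the reactant end of the path; 0.5 kcal/mol or less counts as about the same. For this ring opening the calculation finds a barrier of 37.2 kcal/mol in the gas phase. In acetonitrile the conductor-like model lowers the barrier by 2.4 kcal/mol and SMD lowers it by 1.9 kcal/mol. In toluene the conductor-like model lowers the barrier by 1.2 kcal/mol and SMD lowers it by 0.8 kcal/mol. Acetonitrile leaves the barrier 1.2 kcal/mol below where toluene leaves it, both in the conductor-like model. The charges are IAO charges. The labelled atoms are the ring atoms C2, C3, C5, C6, C7 and O8 of the drawn ester: C2-C5 and C3-O8 break, C2-C6, C7-C3 and O8-C5 each rise to a double bond, and C6-C7 drops to a single bond. At the transition state the labelled atoms bear about as much charge, signs aside, as at the reactant end of the path. Of every 100 steps computed alike whose labelled atoms bear about as much charge, signs aside, at the transition state, acetonitrile in the conductor-like model lowers the barrier in 46, leaves it about the same in 36 and raises it in 18: this step is one of the 46 with the lower barrier; in SMD acetonitrile lowers this step's barrier.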